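`[Pd+:1]<-1([C@@H:6](C(OC)=O)[CH2:4]c2oc(/C=C3/C(=O)Nc4ccc([N+](=O)[O-])cc43)cc2)<-[P:5](CC[P:3]1(C)C)(C)C`

My organic partner is an ester-bearing chain: C6 sits on Pd1 and carries a methyl ester, and C4 next to it carries a furan ring that leads out to a nitro-bearing oxindole. Here is my step: `[Pd+:1]<-1([C@@H:6](C(OC)=O)[CH2:4]c2oc(/C=C3/C(=O)Nc4ccc([N+](=O)[O-])cc43)cc2)<-[P:5](CC[P:3]1(C)C)(C)C>>[PdH+:1]<-1<-2(<-[P:3](C)(CC[P:5]2(C)C)C)<-[CH:6](C(OC)=O)=[CH:4]1c1oc(cc1)/C=C1/C(=O)Nc2ccc(cc12)[N+]([O-])=O`. Arrows mark atoms through which ligands lend electrons to the metal, and neighbouring carbons with arrows are held side-on as one unit. At the start Pd1 holds bis(dimethylphosphino)ethane. The whole is a singly charged cation, computed without a counterion. The change drawn is a beta-hydride elimination at cationic palladium. It is not drawn, but at the start H4 and C4 are already held by Pd1, an agostic contact. In the drawing Pd1-H4 forms while C4-H4 breaks; C4 joins Pd1 as part of the bound alkene. The origin of the coordinates and energies is OrbMol v2, which is a neural network potential.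

The forecaster saw the drawing, the kind of step and a note on the starting form, and no number. It reasoned that the C4-H4 bond already leaned into the empty site on Pd1, so much of the cost of bringing the hydrogen to the metal had been paid and a short slide remained, which pointed to a low barrier. It judged the saddle early to central in energy but geometrically late, as the agostic bond was already stretched. It took the chelate for small, rigid and strongly donating, with little strain to release, and it thought the hydride would support that donation. It saw the new hydride facing a phosphorus, a poor pairing that penalised the product. Against that it weighed the new alkene, conjugated with the ester and the furan and accepting back-donation well. It concluded that the product lay slightly above the start, with the hydride bond almost complete at the saddle and C4-H4 substantially broken.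

Now I open the calculation and set the forecast beside it. The earlier and later steps of the cycle were not computed. I take the energies first. OrbMol v2 was fitted to ωB97M-V/def2-TZVPD; a small network trained at that level on similar steps corrected its electronic energies. How much does the slide cost? Counting starts at the starting form, with gas-phase electronic energy, unless noted. I get a climb of 6.3 kcal/mol in electronic energy to the saddle point. The path started from one starting conformer. For the barrier in electronic energy the forecast was 5.5 kcal/mol, 0.8 kcal/mol too low. Where does the step end? The step ends 3.7 kcal/mol above its start in electronic energy. For end minus start in electronic energy the forecast stood at 2.5 kcal/mol, 1.2 kcal/mol too low. I also get a free energy barrier of 5.0 kcal/mol at 298 K and one atmosphere (low modes after Grimme). In free energy at 298 K, end minus start is 3.0 kcal/mol. The correction enters the electronic energy only, and the thermal terms are the potential's own. Now the fine print. Zero-point energy is not part of the electronic energies, and a hydrogen moves in this step. In one direction, forward or back, the barrier is near the error of the method.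

How far has the hydrogen travelled at the top? C4-H4 goes from 1.19 Å at the outset to 1.75 Å at the top. The guess for C4-H4 at the saddle, 1.48 Å, proved 0.27 Å too short. At the top Pd1-H4 is 1.59 Å, at the finish 1.57 Å. On Pd1-H4 at the saddle point the forecaster gave 1.63 Å, which is 0.04 Å too long. I turn to the carbons on the metal. At the outset Pd1-C4 is 2.34 Å, at the top 2.27 Å. At the top Pd1-C6 reads 2.16 Å; it is 2.05 Å at the outset and 2.27 Å at the finish. C6-C4 is 1.41 Å at the top, against 1.50 Å at the outset and 1.37 Å at the finish. At the end the two groups on the bound alkene stand on opposite sides of the double bond. Then I check the phosphorus atoms. Pd1-P3 goes from 2.34 Å at the outset to 2.28 Å at the top and to 2.24 Å at the finish. Pd1-P5 comes to 2.34 Å at the top, against 2.25 Å at the outset and 2.38 Å at the finish. At the start C6 stands across Pd1 from P3, at the end the former H4 from P5; forms with the ligands rearranged were not examined.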